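`O=c1o[cH:5][cH:3][cH:2][c:8]1C(F)(F)F.c1coc([C:4]#[CH:7])n1>>O=C1O[C@@H:5]2[CH:3]=[CH:2][C@@:8]1(C(F)(F)F)[C:4](c1ncco1)=[CH:7]2`

`O=c1o[cH:5][cH:3][cH:2][c:8]1C(F)(F)F.CC(C)(C)[C:4]#[CH:7]>>CC(C)(C)[C:4]1=[CH:7][C@H:5]2OC(=O)[C@:8]1(C(F)(F)F)[CH:2]=[CH:3]2`

The two reactions drawn here belong to one class: read from left to right, each is a Diels-Alder reaction of a 2-pyrone with an alkyne.

In both the oxazol-2-yl member and the tert-butyl member, the pyrone partner is the same molecule. Its six-membered ring holds one oxygen and five carbons: the ring oxygen is bonded to C5 and to a carbonyl carbon, and that carbonyl carbon is bonded to C8, which carries a trifluoromethyl group. The atoms C8, C2, C3 and C5 form the diene, with double bonds drawn at C8-C2 and C3-C5. The alkyne partner is terminal in each case: C7 carries a hydrogen, and C4 carries the substituent. Two bonds form, C8-C4 and C5-C7, and no bond breaks. C8-C2 drops to a single bond, C3-C5 drops to a single bond, C2-C3 rises to a double bond, and the triple bond C4-C7 becomes a double bond. The one group that is changed sits on C4, an atom that gains a bond. In the oxazol-2-yl member it is a five-membered ring with one oxygen and one nitrogen, attached through the carbon between those two atoms; in the tert-butyl member it is a carbon bearing three methyl groups. Each product is a bridged bicyclic lactone. Its six-membered carbon ring runs through C8, C2, C3, C5, C7 and C4, and the bridge of ring oxygen and carbonyl carbon joins C5 to C8.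

No lower barrier is named where the two lie within 1.0 kcal/mol; the two barriers have one kind of zero: the separated molecules; one set of geometries, from the gas phase, serves both media; the numbers compared are electronic energies at B3LYP-D3(BJ)/def2-SVP.

In the gas phase the barrier is 16.3 kcal/mol for the oxazol-2-yl member and 18.9 kcal/mol for the tert-butyl member, a gap of 2.6 kcal/mol with the oxazol-2-yl member as the lower.

For the oxazol-2-yl member the barrier in a conductor-like polarizable continuum model of acetonitrile is 16.6 kcal/mol, for the tert-butyl member it is 19.7 kcal/mol: the two lie 3.1 kcal/mol apart, and the oxazol-2-yl member has the lower barrier.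

With the change of medium the oxazol-2-yl member's barrier moves by +0.3 kcal/mol and the tert-butyl member's by +0.8 kcal/mol; taken as the tert-butyl member's barrier less the oxazol-2-yl member's, the gap is +2.6 kcal/mol in the gas phase and +3.1 kcal/mol in the conductor-like model of acetonitrile, a move of 0.5 kcal/mol.

Among 533 counted pairs that 315 reactions of the class form, the sizes of the moves have these medians: 1.2 kcal/mol for a barrier, 0.5 kcal/mol for a gap; for eight of ten gaps the move is 0.9 kcal/mol or less; 344 of the pairs have a gap that is called in the gas phase: in the conductor-like model of acetonitrile the order is kept in 308 of these, turned round in none and too close to call in 36; this pair is among those counted.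

With a further pair of the class in view, the gap in the gas phase carries over to the conductor-like model of acetonitrile as it is, within 0.9 kcal/mol in eight cases of ten; against a gap's 0.5 kcal/mol, a barrier's own median move is 1.2 kcal/mol: twice as much or more; these numbers are on the change of medium alone, not on how true the continuum model is.

With 0.5 kcal/mol, the move of this pair's gap lies within the 0.9 kcal/mol that eight of ten keep; the pair's order holds: the oxazol-2-yl member has the lower barrier in the gas phase and in the conductor-like model of acetonitrile.

How often such an estimate holds was counted on some computed cases of the class; for further cases it may hold less often.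

On the same geometries the more reliable ωB97M-V/def2-TZVP gives gas-phase barriers of 24.4 kcal/mol for the oxazol-2-yl member and 26.0 kcal/mol for the tert-butyl member.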